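What changes in this step, atom by atom?

Look at the drawing, where an aryl ring and a sulfoxide sulfur stand at the two ends of an allyl chain: `COc1cccc(/[CH:5]=[CH:2]/[CH2:1][S@:3](C)=[O:9])c1>>COc1cccc([C@@H:5]([CH:2]=[CH2:1])[O:9][S:3]C)c1`. As drawn, from left to right, this step is a [2,3]-sigmatropic rearrangement of an allylic sulfoxide or selenoxide (the Mislow-Evans type). C5 carries the aryl ring, which has a methoxy group meta to the chain, and one hydrogen. C5 is double-bonded to C2, and C2 is joined to the methylene carbon C1. C1 is bonded to S3, which bears a methyl group and the oxygen O9. The sulfur is a stereocentre in the reactant as drawn. In the product, C5 is the stereocentre, holding the aryl ring, one hydrogen, O9 and a vinyl group made of C2 and C1. O9 links C5 to S3, and S3 has the methyl group as its other partner. The new bond C5-O9 joins the oxygen to the benzylic carbon at the other end of the allyl chain. C1-S3 breaks. C2-C1 rises to a double bond, while C5-C2 and S3-O9 each drop to a single bond. At the saddle point, C5, C2, C1, S3 and O9 form a ring of five atoms.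

Barriers are told in electronic energy, at B3LYP-D3(BJ)/def2-SVP; nothing was optimised in a solvent model: the gas-phase geometries are kept, and the energy in such a model is computed on them as they are; barriers are heights above the reactant at its lowest located minimum. This step has a barrier of 13.7 kcal/mol in the gas phase and one of 16.0 kcal/mol in a conductor-like polarizable continuum model of acetonitrile: the change of medium shifts the barrier by +2.3 kcal/mol. Taking the 157 counted steps of the class together, this change of medium moves the barrier by +2.8 kcal/mol in the median; +1.9 kcal/mol to +3.4 kcal/mol covers eight of ten steps; this step, itself counted, lies within that span. Should a further step of the class come up, the barrier in the gas phase plus 2.8 kcal/mol serves as the estimate of the one in the conductor-like model of acetonitrile; the margin that goes with the estimate is 0.9 kcal/mol, the farthest that the span runs from its median; no error of a continuum model is in that margin, only the spread of the shift. With this step's own numbers the rule reads 13.7 kcal/mol plus 2.8 kcal/mol, or 16.5 kcal/mol, and the calculation in the conductor-like model of acetonitrile has 16.0 kcal/mol; the gap, 0.5 kcal/mol, lies inside the margin; the barrier in the gas phase, left as it is, lies 2.3 kcal/mol from the value computed in the conductor-like model of acetonitrile. On the same geometries the more reliable ωB97M-V/def2-TZVP gives this step a gas-phase barrier of 27.4 kcal/mol.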